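`O/[CH:6]=[CH:3]/[CH3:1].C[C:7](C)=[NH:9]`

The two reactants are `C/[CH:3]=[CH:6]/O` and `C[C:7](C)=[NH:9]`. In the first, the double bond C6-C3 carries a hydroxyl group on C6 and a methyl group on C3; the carbon of that methyl group is C1, and one of its hydrogens is H1. In the second, C7 bears two methyl groups and is doubly bonded to N9, which carries a single hydrogen.

From this pair the data set holds two channels. In channel 1, `C/[CH:3]=[CH:6]/O.C[C:7](C)=[NH:9]>>C[C:7]1(C)[NH:9][C@@H:3](C)[C@@H:6]1O`, the bond C7-C6 forms and N9-C3 forms, so the four reacting atoms make a four-membered ring, which is kept in the product `C[C@@H]1NC(C)(C)[C@H]1O`. In channel 2, `O/[CH:6]=[CH:3]/[CH3:1].C[C:7](C)=[NH:9]>>C[C:7](C)([NH2:9])[CH:6](O)[CH:3]=[CH2:1]`, C7-C6 forms again, but N9 takes up H1: N9-H1 forms and C1-H1 breaks. C6-C3 and C7-N9 drop to single bonds and C1-C3 rises to a double bond. Here the reacting atoms make a ring of six at the saddle point, and the product `C=CC(O)C(C)(C)N` is an open chain.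

A forecaster who saw only the structures reasoned that a four-centre closure of two double bonds would force poor overlap. It reasoned that a charge-separated alternative would be costly without a solvent, and it thought that C6 would be the less nucleophilic end of the enol. For channel 2 the forecaster pictured a six-membered arrangement that should allow good overlap for both the new carbon-carbon bond and the hydrogen transfer. The forecaster judged that the imine nitrogen should accept the hydrogen readily. The forecaster expected that channel 2 would have the lower barrier by a clear margin.

To describe the two saddle points, charges are IAO charges and bond orders are Wiberg bond orders in the IAO basis, at B3LYP-D3(BJ)/def2-SVP on the data set's geometries. For the two new bonds of the four-membered ring, C7-C6 has made 37% of its change in bond order at the transition state of channel 1, and N9-C3 has made 33% of its change in bond order. On its position, the transition state of channel 1 is early. The calculation puts a charge of 0.30 e on C7 at the transition state of channel 1 and a charge of -0.64 e on N9.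

In the six-membered ring the calculation gives three shares to set side by side. For the carbon-carbon bond, C7-C6 has made 28% of its change in bond order at the transition state of channel 2. For the hydrogen transfer, N9-H1 has made 62% of its change in bond order, and C1-H1 has made 65% of its change in bond order. Within the transfer, at the transition state of channel 2, C1-H1 and N9-H1 are about equally far along, and at the transition state of channel 2, N9-H1 is further along than C7-C6. On its position, the transition state of channel 2 is central. The calculation puts a charge of 0.17 e on C7 at the transition state of channel 2 and a charge of -0.43 e on N9.

Now the energies: what follows is electronic energy at B3LYP-D3/TZVP in the gas phase wherever nothing else is named, with each barrier counted from the separate reactants, each as the data set optimised it on its own. The energies are the RGD1 data set's own, at B3LYP-D3/TZVP; the set assigned each saddle point to its reaction with a trained classifier and reports no path followed from any of them at a DFT level; bond orders and charges are ours, at B3LYP-D3(BJ)/def2-SVP on the data set's geometries. On which barrier stands where: the blind forecast that channel 2 would have the lower barrier holds: the barrier in electronic energy at B3LYP-D3/TZVP in the gas phase (above the separate reactants, each as the data set optimised it on its own) on channel 1, 70.4 kcal/mol, is higher than that on channel 2, 30.0 kcal/mol. The calculation gives the difference directly: the barrier in electronic energy at B3LYP-D3/TZVP in the gas phase (above the separate reactants, each as the data set optimised it on its own) of channel 2 lies 40.4 kcal/mol below that of channel 1. On the size of the gap: the blind forecast of 12.0 kcal/mol for the gap by which channel 2 would lie below the other, both barriers taken in electronic energy at B3LYP-D3/TZVP in the gas phase (above the separate reactants, each as the data set optimised it on its own), came out 28.4 kcal/mol too small. As to the verdict between the channels, channel 2 is favoured over channel 1, of the channels that the data set holds from this reactant. For the product sides the calculation finds that the reaction energy in electronic energy at B3LYP-D3/TZVP in the gas phase (between the molecules of the two sides, each as the data set optimised it on its own) on channel 2, -11.3 kcal/mol, is lower than that on channel 1, -4.0 kcal/mol.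

One bond is common to both channels. For it, the share of its change in bond order that C7-C6 has made at the transition state of channel 1, 37%, is larger than that at the transition state of channel 2, 28%. C6 is the enol atom of that bond, and the charge on C6 at the transition state of channel 2, 0.01 e, is more positive than that at the transition state of channel 1, -0.14 e. Which charge on C6 goes with which barrier?

In this pair the lower barrier in electronic energy at B3LYP-D3/TZVP in the gas phase goes with the more positive charge on C6 at the transition state.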